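Which bonds have to be made and broken in `N#C[C:8]#[N+:7][O-:2].O=C[C:1](Br)=[CH2:6]>>N#C[C:8]1=[N:7][O:2][CH2:6][C@@:1]1(Br)C=O`? C8-C1 and O2-C6 are new: these two bonds form in the same step. No bond breaks. C8-N7, triple as drawn in the reactant, stands double in the product, and C1-C6 drops to a single bond. N7-O2 is drawn single on both sides of the arrow.

What does each partner bring? `N#C[C:8]#[N+:7][O-:2]` is a nitrile oxide: a chain of C8, N7 and O2, with a cyano group on C8, a formal positive charge on N7 and a formal negative charge on O2. `[CH2:6]=[C:1](Br)C=O` holds the double bond C1-C6: C6 is a methylene end, and C1 carries a bromine atom and a formyl group.

Which atom ends up on which? In the drawn product, O2 is bonded to the methylene carbon C6, and C8 is bonded to C1, the carbon with the bromine. C8 keeps its cyano group, and C1 keeps its bromine atom and its formyl group. C1 now has four different neighbours, namely C8, C6, the bromine atom and the formyl carbon, so it is a stereocentre, and it is drawn with one configuration.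

What does the product look like as a whole? `N#C[C:8]1=[N:7][O:2][CH2:6][C@@:1]1(Br)C=O` holds a ring of five atoms, running C8, N7, O2, C6, C1 and back to C8. The formal charges on N7 and O2 are gone, and the product is drawn with no formal charge on any atom.

What shape does the transition state take? The reacting atoms form a ring of five atoms there, and the C=O of the formyl group lies s-cis to the reacting double bond C1-C6.

How high is that saddle point?

No structure was relaxed in a solvent: each number there rests on single points at the gas-phase geometries and is set against the gas phase; energies are electronic, at B3LYP-D3(BJ)/def2-SVP, the barrier counted from the complex of the two partners; 0.5 kcal/mol or less counts as about the same. The calculation gives this step a barrier of 16.5 kcal/mol in the gas phase.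

With the conductor-like model, acetonitrile raises the barrier by 0.3 kcal/mol; toluene raises it by 0.2 kcal/mol: both count as about the same as in the gas phase. With SMD, acetonitrile raises the barrier by 0.5 kcal/mol; toluene raises it by 0.7 kcal/mol: the first counts as about the same as in the gas phase. The conductor-like model and SMD lie within 0.5 kcal/mol of each other in the barrier, for each solvent.

By charge is meant the IAO charge. The labelled atoms are C8, N7 and O2 of the partner with the cyano group and C1 and C6 of the partner with the bromine atom; at them C8-C1 and O2-C6 form, C8-N7 is triple as drawn in the reactant and double in the product, C1-C6 drops to a single bond, and N7-O2 is drawn single on both sides. Signs aside, the labelled atoms bear 0.19 e less charge at the transition state than at the reactant end of the path. In every 100 steps computed alike whose labelled atoms bear over 0.10 e less charge, signs aside, at the transition state, acetonitrile in the conductor-like model lowers the barrier in 31, raises it in 33 and leaves it about the same in 36: this step belongs to the 36 with about the same barrier; in SMD acetonitrile leaves this step's barrier about the same.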